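In `O=[C:3]1[CH:4]=[CH:8][C@@H:6]1C1CCC1>>O=[C:3]=[CH:4]/[CH:8]=[CH:6]\C1CCC1`, C3-C6 has to break, and no new bond has to form. C3-C4 rises to a double bond, C8-C6 rises to a double bond, and C4-C8 drops to a single bond. The ring that carries the carbonyl carbon C3 opens, and the cyclobutyl ring stays as drawn. The step drawn here, read from left to right, is an electrocyclic ring opening of a cyclobutenone to a vinylketene.

How high is the saddle point of this step? And is that one number, or several? Before any figure can answer, we have to know what it counts: which kind of energy, which level, which medium, and from which zero. What follows is electronic energy at ωB97M-V/def2-TZVP on geometries from B3LYP-D3(BJ)/def2-SVP in the gas phase, with each barrier counted from the reactant at its lowest located minimum, wherever nothing else is named. On those terms the step has a 30.8 kcal/mol barrier above the reactant at its lowest located minimum, in electronic energy at ωB97M-V/def2-TZVP//B3LYP-D3(BJ)/def2-SVP in the gas phase.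

That figure is bare electronic energy. What happens once the molecule is allowed to vibrate? With zero-point energy included, the calculation finds a 29.1 kcal/mol barrier above the reactant at its lowest located minimum, in electronic energy with zero-point energy at ωB97M-V/def2-TZVP//B3LYP-D3(BJ)/def2-SVP in the gas phase. What does enthalpy make of it? The step shows a 29.1 kcal/mol barrier above the reactant at its lowest located minimum, in enthalpy at ωB97M-V/def2-TZVP//B3LYP-D3(BJ)/def2-SVP in the gas phase. Free energy is the next thing to ask for, and the computed value is a 29.1 kcal/mol barrier above the reactant at its lowest located minimum, in free energy (harmonic, 1 atm) at ωB97M-V/def2-TZVP//B3LYP-D3(BJ)/def2-SVP in the gas phase. The treatment of low modes after Grimme places each vibration's entropy between that of a harmonic oscillator and that of a free rotor, nearer the rotor the softer the vibration, and it leaves zero-point energy and enthalpy harmonic. That treatment yields a 29.1 kcal/mol barrier above the reactant at its lowest located minimum, in free energy (low modes after Grimme, 1 atm) at ωB97M-V/def2-TZVP//B3LYP-D3(BJ)/def2-SVP in the gas phase. The standard state is the remaining choice, and here the step has a 29.1 kcal/mol barrier above the reactant at its lowest located minimum, in free energy (harmonic, 1 M) at ωB97M-V/def2-TZVP//B3LYP-D3(BJ)/def2-SVP in the gas phase, along with a 29.1 kcal/mol barrier above the reactant at its lowest located minimum, in free energy (low modes after Grimme, 1 M) at ωB97M-V/def2-TZVP//B3LYP-D3(BJ)/def2-SVP in the gas phase. The level of the geometries offers a second view of the same correction. At B3LYP-D3(BJ)/def2-SVP in the gas phase, free energy (harmonic, 1 atm) in place of electronic energy lowers the barrier, counted from the reactant at its lowest located minimum, by 1.7 kcal/mol.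

So far one level has carried the energies. What do the same geometries give at others? With the saddle point and the minima on both sides kept as optimised at B3LYP-D3(BJ)/def2-SVP, the barrier in electronic energy above the reactant at its lowest located minimum in the gas phase comes to 28.0 kcal/mol at B3LYP-D3(BJ)/def2-SVP, 28.5 kcal/mol at B3LYP/6-31G(d), 30.6 kcal/mol at PBE0-D3(BJ)/def2-SVP and 30.8 kcal/mol at ωB97M-V/def2-TZVP. What has moved against the level of the geometries themselves? Going from B3LYP-D3(BJ)/def2-SVP to PBE0-D3(BJ)/def2-SVP//B3LYP-D3(BJ)/def2-SVP, in electronic energy in the gas phase, raises the barrier, counted from the reactant at its lowest located minimum, by 2.6 kcal/mol. Beside that, going from B3LYP-D3(BJ)/def2-SVP to B3LYP/6-31G(d)//B3LYP-D3(BJ)/def2-SVP, in electronic energy in the gas phase, moves the barrier, counted from the reactant at its lowest located minimum, by 0.5 kcal/mol: the two values count as about the same.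

One question remains open: what does a continuum around the molecule do to the saddle point? At B3LYP-D3(BJ)/def2-SVP, in electronic energy, a conductor-like polarizable continuum model of acetonitrile in place of the gas phase raises the barrier, counted from the reactant at its lowest located minimum, by 1.3 kcal/mol. What does a second treatment of that solvent give? At B3LYP-D3(BJ)/def2-SVP, in electronic energy, the SMD (solvation model based on density) continuum model of acetonitrile in place of the gas phase raises the barrier, counted from the reactant at its lowest located minimum, by 1.4 kcal/mol. Now the other solvent: at B3LYP-D3(BJ)/def2-SVP, in electronic energy, a conductor-like polarizable continuum model of toluene in place of the gas phase moves the barrier, counted from the reactant at its lowest located minimum, by 0.7 kcal/mol: the two values count as about the same, and at B3LYP-D3(BJ)/def2-SVP, in electronic energy, the SMD (solvation model based on density) continuum model of toluene in place of the gas phase moves the barrier, counted from the reactant at its lowest located minimum, by 0.9 kcal/mol: the two values count as about the same.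

Where does the step end up? The step has a reaction energy of -2.6 kcal/mol between the minima at the two ends of the path, in electronic energy at ωB97M-V/def2-TZVP//B3LYP-D3(BJ)/def2-SVP in the gas phase. It shows a reaction energy of -5.8 kcal/mol between the minima at the two ends of the path, in electronic energy at B3LYP-D3(BJ)/def2-SVP in the gas phase.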